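How high is the barrier of the step `C[C@@H:5]1[CH:6]=[C:4](c2ccncc2)[CH2:9][C:2](=O)[O:7]1>>C/[CH:5]=[CH:6]\[C:4](c1ccncc1)=[CH2:9].O=[C:2]=[O:7]`, and which of the possible numbers deserves that name?

Let us begin with the groups on the reacting atoms. C5 carries a methyl group and is bonded to the ring oxygen O7. C4 carries the pyridyl group and is doubly bonded to C6. C2 is the carbonyl carbon, joined to O7 on one side and to the methylene carbon C9 on the other. The ring of the reactant has six atoms. Now compare the two sides of the arrow. C9-C2 breaks, and C5-O7 breaks. C4-C6 drops to a single bond. C6-C5 rises to a double bond, C9-C4 rises to a double bond, and O7-C2 rises to a double bond.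

The step drawn here, read from left to right, is a retro-hetero-Diels-Alder loss of carbon dioxide from a 3,6-dihydro-2-pyranone to a diene.

From the structures one would expect a cyclic shift of six electrons around the ring. The forecaster reasoned that the ring should hold the atoms ready for that shift. The methyl group should ease the stretching of the carbon-oxygen bond, and the pyridyl group should spread the developing charge. The forecaster concluded that heat alone should be enough to cross the barrier. The forecaster judged that the two strong double bonds of the expelled molecule and the conjugated diene should leave the products below the reactant.

To put a height on the step, a convention comes first: what follows is electronic energy at ωB97M-V/def2-TZVP on geometries from B3LYP-D3(BJ)/def2-SVP in the gas phase wherever nothing else is named, with each barrier counted from the reactant at its lowest located minimum. Here the calculation arrives at a barrier in electronic energy above the reactant at its lowest located minimum at ωB97M-V/def2-TZVP//B3LYP-D3(BJ)/def2-SVP in the gas phase that comes to 49.7 kcal/mol. The blind forecast of 38.0 kcal/mol for the barrier in electronic energy above the reactant at its lowest located minimum at ωB97M-V/def2-TZVP//B3LYP-D3(BJ)/def2-SVP in the gas phase came out 11.7 kcal/mol too low.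

The same saddle point carries other numbers too. Hold the geometries fixed and vary the method. Side by side, the barrier in electronic energy above the reactant at its lowest located minimum in the gas phase, always with the saddle point and the minima on both sides as optimised at B3LYP-D3(BJ)/def2-SVP, comes to 43.3 kcal/mol at B3LYP-D3(BJ)/def2-SVP, 51.1 kcal/mol at M06-2X/def2-TZVP, 48.7 kcal/mol at PBE0-D3(BJ)/def2-SVP, 48.4 kcal/mol at ωB97X-D/def2-TZVP and 49.7 kcal/mol at ωB97M-V/def2-TZVP.

Now take the geometry's own level as the reference. In electronic energy in the gas phase, the change from B3LYP-D3(BJ)/def2-SVP to M06-2X/def2-TZVP//B3LYP-D3(BJ)/def2-SVP raises the barrier, counted from the reactant at its lowest located minimum, by 7.8 kcal/mol. Next, in electronic energy in the gas phase, the change from B3LYP-D3(BJ)/def2-SVP to PBE0-D3(BJ)/def2-SVP//B3LYP-D3(BJ)/def2-SVP raises the barrier, counted from the reactant at its lowest located minimum, by 5.4 kcal/mol. Third, in electronic energy in the gas phase, the change from B3LYP-D3(BJ)/def2-SVP to ωB97X-D/def2-TZVP//B3LYP-D3(BJ)/def2-SVP raises the barrier, counted from the reactant at its lowest located minimum, by 5.1 kcal/mol.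

Last come the continuum media. Going from the gas phase to a conductor-like polarizable continuum model of acetonitrile at B3LYP-D3(BJ)/def2-SVP, in electronic energy, lowers the barrier, counted from the reactant at its lowest located minimum, by 2.6 kcal/mol. With the second model of that solvent, going from the gas phase to the SMD (solvation model based on density) continuum model of acetonitrile at B3LYP-D3(BJ)/def2-SVP, in electronic energy, lowers the barrier, counted from the reactant at its lowest located minimum, by 1.9 kcal/mol. Turning to the other solvent, going from the gas phase to a conductor-like polarizable continuum model of toluene at B3LYP-D3(BJ)/def2-SVP, in electronic energy, lowers the barrier, counted from the reactant at its lowest located minimum, by 1.3 kcal/mol. In its second model, going from the gas phase to the SMD (solvation model based on density) continuum model of toluene at B3LYP-D3(BJ)/def2-SVP, in electronic energy, moves the barrier, counted from the reactant at its lowest located minimum, by 0.8 kcal/mol, which counts as about the same.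

And where does the step lead? The path ends on a 1.8 kcal/mol reaction energy in electronic energy between the minima at the two ends of the path at ωB97M-V/def2-TZVP//B3LYP-D3(BJ)/def2-SVP in the gas phase. The optimisation itself yields a 1.0 kcal/mol reaction energy in electronic energy between the minima at the two ends of the path at B3LYP-D3(BJ)/def2-SVP in the gas phase. Separation brings a 5.9 kcal/mol reaction energy in electronic energy between the separate, relaxed molecules of the two sides at ωB97M-V/def2-TZVP//B3LYP-D3(BJ)/def2-SVP in the gas phase. The blind forecast of -8.0 kcal/mol for the reaction energy in electronic energy between the separate, relaxed molecules of the two sides at ωB97M-V/def2-TZVP//B3LYP-D3(BJ)/def2-SVP in the gas phase came out 13.9 kcal/mol too low.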